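In `[H]/[N:9]=[CH:1]/C(=C)C.C[O:8][CH3:6]>>C=C(C)[CH:1]([NH:9][CH3:6])[O:8]C`, C6-N9 and O8-C1 have to be made and C6-O8 has to be broken. What changes in this step is this: a carbon-nitrogen bond forms, a carbon-oxygen bond forms, a carbon-oxygen bond breaks and a carbon-nitrogen double bond becomes a single bond; the class of this step holds steps that start from two molecules, taken from a public data set and computed anew, that share one pattern of such changes with it. In the steps of one class the same bonds change and the same ones share an atom; the members have at most 10 non-hydrogen atoms.

The first molecule, `[H]/[N:9]=[CH:1]/C(=C)C`, is an imine with a bare nitrogen end: N9 carries one hydrogen and is double-bonded to C1, and C1 carries one hydrogen and an isopropenyl group, so a carbon-carbon double bond stands one atom away from the imine carbon. The second molecule, `C[O:8][CH3:6]`, is dimethyl ether: O8 sits between two methyl groups, and C6 is the carbon of one of them, with its three hydrogens. The step moves the C6 methyl group from O8 to N9 and puts O8, with its remaining methyl group, on C1. C1-N9 drops to a single bond. At the saddle point, the reacting atoms C1, N9, C6 and O8 form a ring of four atoms. In the product, `C=C(C)[CH:1]([NH:9][CH3:6])[O:8]C`, C1 now bears a methoxy group and an amino nitrogen on the same carbon, beside its hydrogen and the isopropenyl group, and N9 bears a methyl group beside its hydrogen.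

The two barriers told here count from the separated molecules; in this class two molecules meet at the saddle point; all at B3LYP-D3(BJ)/def2-SVP, geometries and harmonic frequencies too, as ideal gases at 298.15 K and 1 atm each. A free energy of activation holds more than the electronic barrier: the changes in zero-point energy and thermal enthalpy, and the entropy change times minus the temperature. The electronic barrier of this step, 73.0 kcal/mol, becomes 83.4 kcal/mol in free energy: the correction amounts to +10.4 kcal/mol. Two molecules become one unit at the saddle point, so free motion turns into vibration: the entropy term alone comes to +11.4 kcal/mol. 65 steps of the class are counted: their median correction is +12.3 kcal/mol, and four of five run from +10.7 kcal/mol to +14.0 kcal/mol; this step's correction lies under that range. Adding 12.3 kcal/mol to the electronic barrier of each of these steps gave the one in free energy to within 1.7 kcal/mol in at least four cases in five: the margin to keep. Applied here the rule yields 85.3 kcal/mol, the calculation 83.4 kcal/mol; that leaves 1.9 kcal/mol, which is outside the margin.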